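`CC(C)/[CH:3]=[S+:4]/[O-:2].CC(C)(C)[C:6]#[CH:9]>>CC(C)[C@H:3]1[S:4][O:2][C:6](C(C)(C)C)=[CH:9]1`

`CC(C)/[CH:3]=[S+:4]/[O-:2].Brc1ccc([C:6]#[CH:9])cc1>>CC(C)[C@H:3]1[S:4][O:2][C:6](c2ccc(Br)cc2)=[CH:9]1`

The two reactions drawn here belong to one class: read from left to right, each is a 1,3-dipolar cycloaddition of a sulfine (a thiocarbonyl oxide) to an alkyne.

Both the tert-butyl member and the 4-bromophenyl member start from the same sulfine. Its carbon C3 carries an isopropyl group and a hydrogen and is doubly bonded to sulfur S4, and S4 carries oxygen O2, with a positive charge drawn on S4 and a negative charge on O2. The partner in each case is a terminal alkyne, with a hydrogen on C9 and a substituent on C6.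

The bond making is the same in both reactions: C3-C9 forms and O2-C6 forms, so the two ends of the sulfine's C3, S4, O2 chain tie onto the two ends of the alkyne. C3-S4 drops to a single bond, and the triple bond between C6 and C9 becomes a double bond. No atom leaves.

One thing differs: the group on C6. In the tert-butyl member, C6 carries a tert-butyl group. In the 4-bromophenyl member, it carries a benzene ring with bromine across the ring from the point of attachment. Either way, the group sits directly on an atom that gains a bond, and the bromine lies further off.

The products are rings of five atoms running C3, S4, O2, C6, C9, with the double bond between C6 and C9, the isopropyl group on C3 and the varied group on C6.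

No structure is optimised anew for either level: the geometries are those of B3LYP-D3(BJ)/def2-SVP; at 1.0 kcal/mol or less a gap counts as too close to call; the numbers compared are electronic energies in the gas phase; both members' barriers are counted from the separated molecules.

At B3LYP-D3(BJ)/def2-SVP the calculation gives 8.5 kcal/mol for the tert-butyl member and 9.7 kcal/mol for the 4-bromophenyl member: the tert-butyl member has the lower one, by 1.2 kcal/mol.

At B3LYP-D3(BJ)/def2-TZVP one finds a barrier of 17.2 kcal/mol for the tert-butyl member and of 16.4 kcal/mol for the 4-bromophenyl member; at 0.8 kcal/mol apart the two are too close to call.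

With the change of level the tert-butyl member's barrier moves by +8.7 kcal/mol and the 4-bromophenyl member's by +6.7 kcal/mol; with its sign, as the 4-bromophenyl member's barrier less the tert-butyl member's, the gap reads +1.2 kcal/mol and then -0.8 kcal/mol: a move of 2.0 kcal/mol.

For the 562 pairs counted in this class, which 457 reactions make up, barriers move by 8.1 kcal/mol in the median, gaps by 0.6 kcal/mol, each taken without its sign; in eight of ten pairs the gap moves by 1.0 kcal/mol at most; among the 276 pairs with a called gap at B3LYP-D3(BJ)/def2-SVP the order is the same at B3LYP-D3(BJ)/def2-TZVP for 217, the other way round for none and too close to call for 59; this pair is one of those counted.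

With a further pair of the class in view, the gap at B3LYP-D3(BJ)/def2-SVP stands for the gap at B3LYP-D3(BJ)/def2-TZVP, give or take 1.0 kcal/mol in eight cases of ten; the barriers themselves move at least twice as far: 8.1 kcal/mol in the median against 0.6 kcal/mol; the 1.0 kcal/mol comes from the spread of the gaps' moves and holds nothing of the error of either level.

The gap of this pair moves by 2.0 kcal/mol, which lies beyond the 1.0 kcal/mol of eight in ten; and the order that is called at B3LYP-D3(BJ)/def2-SVP cannot be called at B3LYP-D3(BJ)/def2-TZVP.

How often such an estimate holds was counted on some computed cases of the class; for further cases it may hold less often.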